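`CC(C)(C)[C@@H:2]1[CH:7]=[CH:5][CH2:3][S:4]1(=O)=O>>CC(C)(C)/[CH:2]=[CH:7]/[CH:5]=[CH2:3].O=[S:4]=O`

`COC[C@@H:2]1[CH:7]=[CH:5][CH2:3][S:4]1(=O)=O>>COC/[CH:2]=[CH:7]/[CH:5]=[CH2:3].O=[S:4]=O`

Taken from left to right as drawn, the one reaction is a cheletropic loss of sulfur dioxide from a 3-sulfolene to a diene and so is the other.

Both the tert-butyl member and the methoxymethyl member have one molecule on the left-hand side, a five-membered ring of one sulfur and four carbon atoms, with two oxygen atoms on the sulfur. Around that ring the atoms run S4, C2, C7, C5, C3, and the ring's double bond is C7-C5. The right-hand side of each reaction holds two molecules: an open-chain diene with the carbon chain C2, C7, C5, C3, and sulfur dioxide, which carries S4. In both reactions two bonds break, C2-S4 and C3-S4, and S4 keeps only its bonds to oxygen. C2-C7 rises to a double bond, C5-C3 rises to a double bond, and C7-C5 drops to a single bond. The one group that is changed stands on C2: a tert-butyl group in the tert-butyl member, a methoxymethyl group in the methoxymethyl member. On the left-hand side it sits on an atom whose bonds change, the ring carbon bonded to S4 and C7. On the right-hand side it stands on C2 as well, the end of the diene opposite C3.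

Which member has the lower, that is the more negative, reaction energy is said only for differences above 1.0 kcal/mol; gas phase and electronic energy are common to the four reaction energies; structures are not part of the comparison: reactants and products are those optimised at B3LYP-D3(BJ)/def2-SVP for both levels; right-hand side less left-hand side, taken between the separate, relaxed molecules of the two sides: that is either member's reaction energy. The tert-butyl member has a reaction energy of 15.4 kcal/mol at M06-2X/def2-TZVP, the methoxymethyl member one of 16.7 kcal/mol; the two differ by 1.3 kcal/mol, with the tert-butyl member the lower. The reaction energies at ωB97M-V/def2-TZVP are 16.0 kcal/mol (the tert-butyl member) and 17.3 kcal/mol (the methoxymethyl member); the two differ by 1.3 kcal/mol, with the tert-butyl member the lower. The methoxymethyl member's reaction energy less the tert-butyl member's equals the energy of an exchange on paper, in which the methoxymethyl member's reaction runs forwards and the tert-butyl member's backwards. The step from M06-2X/def2-TZVP to ωB97M-V/def2-TZVP changes the reaction energy of the tert-butyl member by +0.6 kcal/mol and that of the methoxymethyl member by +0.6 kcal/mol: the difference stays at +1.3 kcal/mol, the same to the tenth. In this class, where 397 pairs of 293 reactions are counted, the median shift of a reaction energy is 0.9 kcal/mol in size, the median change of a difference 0.2 kcal/mol; eight in ten differences change by 0.5 kcal/mol or less; of 300 pairs with a lower member at M06-2X/def2-TZVP, that member is still the lower at ωB97M-V/def2-TZVP in 285, the other one in none, and the call is too close in 15; this pair was itself counted. If the pair is a new one of this class, the difference at M06-2X/def2-TZVP serves as the estimate at ωB97M-V/def2-TZVP, to within 0.5 kcal/mol eight times out of ten; of the 300 ranked pairs the ranking survives in 285; the 0.2 kcal/mol of a difference compares with 0.9 kcal/mol for a reaction energy on its own: at least double; the counts compare one setting with the other and give no verdict on either level. In this pair the difference is the same to the tenth at both settings, within the rule's 0.5 kcal/mol; at M06-2X/def2-TZVP as at ωB97M-V/def2-TZVP, the lower reaction energy belongs to the tert-butyl member.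

How often such an estimate holds was counted on some computed cases of the class; for further cases it may hold less often.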